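`N#CC[N:3]=[N+:4]=[N-:8].CC(C)(C)C[C:9]#[CH:2]`

Two bonds have to be made, N3-C9 and N8-C2, and the step that makes them is drawn as `N#CC[N:3]=[N+:4]=[N-:8].CC(C)(C)C[C:9]#[CH:2]>>CC(C)(C)C[c:9]1[n:3](CC#N)[n:4][n:8][cH:2]1`. What has to be known at the outset is what is joined to what. N3 is the azide nitrogen that carries the methylene with the cyano group, N8 is the terminal nitrogen of the azide, and N4 stands between them. C2 is the alkyne carbon with the hydrogen, and C9 is the alkyne carbon joined to the methylene carrying the tert-butyl group. Nothing drawn has to break: the azide chain stays whole, and the product carries a ring of five atoms, C9, N3, N4, N8 and C2 in turn. C9-C2, a triple bond on the left, stands in that ring on the right.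

The step drawn here, read from left to right, is a 1,3-dipolar cycloaddition of an azide to an alkyne.

A sceptic now has questions. How high is the barrier of this step? Is that one number at all, given that one saddle point can be quoted in several ways? What happens to the figure when the structures are kept and the method is exchanged? And what does a surrounding medium do to it?

A number needs its terms named. Here, energies are given in electronic energy at ωB97M-V/def2-TZVP//B3LYP-D3(BJ)/def2-SVP in the gas phase and a barrier is counted from the separated molecules, unless something else is named. This saddle point carries an 18.8 kcal/mol barrier above the separated molecules, in electronic energy at ωB97M-V/def2-TZVP//B3LYP-D3(BJ)/def2-SVP in the gas phase.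

Is that figure tied to the method? The test is to keep the structures and exchange the method. In the calculation, one set of structures, the saddle point and the minima on both sides as optimised at B3LYP-D3(BJ)/def2-SVP, gives a barrier in electronic energy above the separated molecules in the gas phase of 12.9 kcal/mol at B3LYP-D3(BJ)/def2-SVP, 17.0 kcal/mol at M06-2X/6-31G(d), 21.8 kcal/mol at M06-2X/def2-TZVP, 16.9 kcal/mol at ωB97X-D/def2-SVP and 18.8 kcal/mol at ωB97M-V/def2-TZVP.

The reference for a shift is the level that made the geometries. How far does each method stand from it? Start with this shift: set against B3LYP-D3(BJ)/def2-SVP, M06-2X/6-31G(d)//B3LYP-D3(BJ)/def2-SVP raises the barrier, counted from the separated molecules, by 4.1 kcal/mol; both barriers are in electronic energy in the gas phase. The calculation also has that set against B3LYP-D3(BJ)/def2-SVP, M06-2X/def2-TZVP//B3LYP-D3(BJ)/def2-SVP raises the barrier, counted from the separated molecules, by 8.9 kcal/mol; both barriers are in electronic energy in the gas phase. Next, set against B3LYP-D3(BJ)/def2-SVP, ωB97X-D/def2-SVP//B3LYP-D3(BJ)/def2-SVP raises the barrier, counted from the separated molecules, by 4.0 kcal/mol; both barriers are in electronic energy in the gas phase.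

The medium comes last, and four continuum treatments are on hand. With the opening one, going from the gas phase to a conductor-like polarizable continuum model of acetonitrile at B3LYP-D3(BJ)/def2-SVP, in electronic energy, raises the barrier, counted from the separated molecules, by 1.9 kcal/mol. With the second, going from the gas phase to the SMD (solvation model based on density) continuum model of acetonitrile at B3LYP-D3(BJ)/def2-SVP, in electronic energy, moves the barrier, counted from the separated molecules, by 0.8 kcal/mol: the two values count as about the same. A third treatment enters here: going from the gas phase to a conductor-like polarizable continuum model of toluene at B3LYP-D3(BJ)/def2-SVP, in electronic energy, raises the barrier, counted from the separated molecules, by 1.1 kcal/mol. With the fourth, going from the gas phase to the SMD (solvation model based on density) continuum model of toluene at B3LYP-D3(BJ)/def2-SVP, in electronic energy, moves the barrier, counted from the separated molecules, by 0.1 kcal/mol: the two values count as about the same.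

One question remains: where does the step lead?

The step ends with a reaction energy that comes to -68.1 kcal/mol between the minima at the two ends of the path, in electronic energy at ωB97M-V/def2-TZVP//B3LYP-D3(BJ)/def2-SVP in the gas phase.

The same two minima give a reaction energy that comes to -67.2 kcal/mol between the minima at the two ends of the path, in electronic energy at B3LYP-D3(BJ)/def2-SVP in the gas phase.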